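Start with what the forecaster could see, and what it could not. It had the structures `[CH2:7]=[C:8]([CH2:3][O:9][C:1](=[NH:4])C(F)(F)F)OC` and `C=C(CNC(=O)C(F)(F)F)OC`, the bonds that change, the level and the medium; it had no number of the calculation.

Read the reactant as drawn. C7 is a methylene end doubly bound to C8, and C8 carries the methoxy group. C8 is joined to C3, C3 to O9 and O9 to C1. C1 bears the trifluoromethyl group and is doubly bound to N4. What has to happen? N4-C7 forms and O9-C3 breaks. C1-O9 rises to a double bond, and so does C3-C8, while N4-C1 and C8-C7 drop to single bonds. The reacting atoms make a ring of six atoms at the transition state, a chair.

How high should the climb be? The forecaster expected a barrier typical of a thermal imidate rearrangement. It reasoned that the methoxy group on C8 would lower that barrier somewhat by stabilizing partial positive character at C8 as O9-C3 loosened, but that premise is mistaken: the loosening puts positive character on C3 and C7, the ends of the allyl unit, not on its middle carbon. The forecaster argued that the trifluoromethyl group would weaken the push from N4 slightly, and that it would ease the departure of O9 from C3.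

What should the saddle point look like? The forecaster reasoned that a strongly exothermic step with the supposed help from the donor at C8 should give a loose, roughly balanced transition state. It expected the forming N4-C7 to be still long and the breaking O9-C3 to be stretched. The forecaster concluded that the bonds would change to comparable extents, so that the transition state would be central.

Now you can turn to the calculation, and to the height of the climb. Barriers are counted from the minimum at the reactant end of the path; unless something else is named they are given in free energy (low modes after Grimme, 1 atm), in the gas phase, at ωB97M-V/def2-TZVP//B3LYP-D3(BJ)/def2-SVP. The barrier in free energy (low modes after Grimme, 1 atm) above the minimum at the reactant end of the path in the gas phase, always with the saddle point and the minima on both sides as optimised at B3LYP-D3(BJ)/def2-SVP, comes to 34.8 kcal/mol at B3LYP-D3(BJ)/def2-SVP, 42.4 kcal/mol at M06-2X/6-31G(d), 42.3 kcal/mol at M06-2X/def2-TZVP, 39.0 kcal/mol at PBE0-D3(BJ)/def2-SVP and 40.3 kcal/mol at ωB97M-V/def2-TZVP. The blind forecast of 27.0 kcal/mol for the barrier in free energy (low modes after Grimme, 1 atm) above the minimum at the reactant end of the path at ωB97M-V/def2-TZVP//B3LYP-D3(BJ)/def2-SVP in the gas phase was 13.3 kcal/mol too low.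

Reactant and product are separated by a reaction energy in free energy (low modes after Grimme, 1 atm) between the minima at the two ends of the path at ωB97M-V/def2-TZVP//B3LYP-D3(BJ)/def2-SVP in the gas phase that comes to -12.7 kcal/mol. What about a medium around the molecule? Going from the gas phase to the SMD (solvation model based on density) continuum model of toluene at B3LYP-D3(BJ)/def2-SVP, in electronic energy, lowers the barrier, counted from the reactant at its lowest located minimum, by 1.6 kcal/mol. For the other medium, going from the gas phase to the SMD (solvation model based on density) continuum model of acetonitrile at B3LYP-D3(BJ)/def2-SVP, in electronic energy, lowers the barrier, counted from the reactant at its lowest located minimum, by 3.1 kcal/mol.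

Now the geometry of the saddle point. Take the bond that breaks: the optimised structures have an O9-C3 distance of 1.44 Å at the reactant end of the path and an O9-C3 distance of 2.06 Å at the transition state. The forecast of 1.95 Å for O9-C3 was 0.11 Å too short, which counts as a hit. The bond that forms comes to an N4-C7 distance of 1.44 Å at the product end of the path, against an N4-C7 distance of 2.21 Å at the transition state. The forecast of 2.20 Å for N4-C7 was 0.01 Å too short, which counts as a hit.

Lengths are one view of the ring, and the electrons are another. Charges are IAO charges and bond orders are Wiberg bond orders in the IAO basis, at B3LYP-D3(BJ)/def2-SVP. The saddle point has N4-C7 with a bond order of 0.31 at the transition state and O9-C3 with a bond order of 0.33. Around the ring you find C1-O9 with a bond order of 1.43 and C3-C8 with a bond order of 1.38. Beside them stand N4-C1 with a bond order of 1.51 and C8-C7 with a bond order of 1.42. On the oxygen, the calculation has O9 with a charge of -0.32 e at the reactant end of the path and O9 with a charge of -0.42 e at the transition state. On the nitrogen, you read N4 with a charge of -0.48 e at the reactant end of the path and N4 with a charge of -0.45 e at the transition state.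

And how far has each bond come? N4-C7 has made 31% of its change in bond order, and O9-C3 has made 63% of its change in bond order. The guess that the bonds would change to comparable extents does not hold: O9-C3 is further along than N4-C7. The two forming and breaking bonds have made 47% of their change in bond order on average. The blind forecast that the transition state would be central holds: the saddle point is central.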